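`C[Si:2](C)(C)[C@H:5]1[CH:6]=[CH:7][CH:1]=[C:4]1c1ccoc1`

A trimethylsilyl group sits on C5 of a cyclopentadiene, and a furan ring sits on C4, the carbon right next to it. C5 also carries one hydrogen and is the only saturated carbon of the five-membered ring. C4 carries no hydrogen at all, while C6, C7 and C1 carry one each. The two double bonds of the ring as drawn are C7-C6 and C4-C1, so the furan ring stands on a double-bond carbon and the silicon stands on the carbon beside it. The furan ring is joined through a carbon that is not bonded to its oxygen.

The step as drawn is `C[Si:2](C)(C)[C@H:5]1[CH:6]=[CH:7][CH:1]=[C:4]1c1ccoc1>>C[Si:2](C)(C)[C@@:4]1(c2ccoc2)[CH:5]=[CH:6][CH:7]=[CH:1]1`.

Read across the arrow, silicon has gone from C5 to C4, and C4 now carries both the silicon group and the furan ring. The hydrogen on C5 stays where it was. The ring keeps its five carbons, and the furan ring and the three methyl groups on silicon are drawn unchanged on both sides. So this is a shift of one group to the neighbouring ring carbon, and the two sides are isomers.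

Bond by bond, Si2-C4 forms and Si2-C5 breaks. The ring's double bonds rearrange to go with that: C5-C6 rises to a double bond and C1-C7 rises to a double bond, while C4-C1 drops to a single bond and C7-C6 drops to a single bond. C4 ends up as the saturated carbon, and the new diene runs through C5, C6, C7 and C1.

For someone making the silyl compound, this is the practical point: the two isomers differ in where silicon stands, on the carbon with the hydrogen or on the carbon with the furan ring. What does it cost to take silicon from one carbon to its neighbour?

Energies are electronic, at B3LYP-D3(BJ)/def2-SVP; the barrier is counted from the minimum at the reactant end of the path; each number in a solvent rests on single points at the gas-phase geometries and is set against the gas phase; 0.5 kcal/mol or less counts as about the same.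

In the calculation the silyl shift has a barrier of 17.4 kcal/mol in the gas phase.

The path has silicon on C5 at one end and on C4 at the other.

In the conductor-like model acetonitrile lowers the barrier by 0.4 kcal/mol and toluene lowers it by 0.2 kcal/mol: both count as about the same as in the gas phase.

In SMD acetonitrile lowers the barrier by 0.4 kcal/mol and toluene leaves it unchanged to the tenth of a kcal/mol: both count as about the same as in the gas phase.

Which of the two continuum models is used, the conductor-like one or SMD, moves the barrier by no more than 0.5 kcal/mol for either solvent.

Charges are IAO charges.

The labelled atoms are the ring carbons C1, C4, C5, C6 and C7 and the silicon Si2, and the bonds that change at them are Si2-C4, which forms, Si2-C5, which breaks, C5-C6 and C1-C7, which rise to double bonds, and C4-C1 and C7-C6, which drop to single bonds.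

At the transition state the labelled atoms bear about as much charge, signs aside, as at the reactant end of the path.

Take 100 steps computed alike whose labelled atoms bear about as much charge, signs aside, at the transition state: acetonitrile in the conductor-like model lowers the barrier in 46 of them, leaves it about the same in 36 and raises it in 18; this step is among the 36 with about the same barrier; in SMD acetonitrile leaves this step's barrier about the same.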